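Notes on one step: `[c:6]1(c(CCC)nn(c1C(=O)NCc1ccc(cc1)C(C)(C)C)C)[Cl:9].c1(F)cc[c:8](cc1)[O-:3]>>CC(c1ccc(cc1)CNC(=O)c1[c:6](c(CCC)nn1C)[O:3][c:8]1ccc(cc1)F)(C)C.[Cl-:9]`. The substrate is built on a five-membered ring with two adjacent nitrogens, and one of these carries a methyl group. C6 is the ring carbon that bears Cl9. One ring neighbour of C6 carries a propyl group; the other carries an amide group, whose nitrogen holds a benzyl group with a tert-butyl group at the para position. In the 4-fluorophenoxide the formal negative charge sits on O3, O3 is bonded to C8, and the fluorine stands para to C8 on the same ring.

The drawing shows an attack of an anionic nucleophile on a halogen-bearing aromatic carbon. C6-O3 is the new bond, and C6-Cl9 breaks. In the products Cl9 is a chloride ion, so the one negative charge of the reactants sits there.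

What I want pinned down: how high is the barrier of this step? In which kind of energy is that height quoted, and from which zero? Is there one number for the one saddle point, or several?

Convention for these notes: counting starts at the separated molecules, with gas-phase electronic energy, except where stated. A neural network potential named OrbMol v2 gave both energies and geometries. The saddle point of this step comes out with a barrier of 6.0 kcal/mol above the isolated molecules, in electronic energy. The path started from a single initial conformer.

Next question: what happens to the height when bare electronic energy gives way to free energy? The treatment of low modes after Grimme gives each vibration an entropy between that of a harmonic oscillator and that of a free rotor, closer to the rotor the softer the vibration, while zero-point energy and enthalpy stay harmonic. On the scale of free energy (1 atm, 298 K, low modes after Grimme), the barrier from the separate molecules lies 13.9 kcal/mol above its value in electronic energy. The step then has a barrier of 19.9 kcal/mol above the separate molecules, in free energy.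

Then the other question: which zero? Two partners offer two of them, the molecules apart and the pair bound together at a minimum of its own. The electronic barrier is 29.9 kcal/mol higher from the complex of the two partners than from the separated molecules. On the second zero this step has a barrier of 35.9 kcal/mol above the partners' complex, in electronic energy. Free energy on that zero gives a barrier of 35.9 kcal/mol above the partners' complex, in free energy.

Where does the step lead? This reaction has a reaction energy of -18.7 kcal/mol between the two end minima, where the products stay together as one complex (a count from the complex of the reactants, not from the separated molecules), in electronic energy. The potential was trained to match ωB97M-V/def2-TZVPD. A correction fitted to DFT on similar steps lowered the energy of the saddle point by three tenths of a kcal/mol. Not drawn is a hydrogen bond at the start, from a hydrogen on nitrogen of the substrate to O3.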